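On the board we draw `c1ccc(c2c1cccc2)/C(N(Cc1ccccc1)[C:2]([O:9][C:6](C)(C)[CH3:7])=[O:1])=C1/C(=O)NCC1=O>>[CH2:7]=[C:6](C)C.[O:9]=[C:2](N(/C(c1c2c(ccc1)cccc2)=C1\C(NCC1=O)=O)Cc1ccccc1)[OH:1]`, and the bonds to account for are O1-H7, which forms, and C6-O9 and C7-H7, which break. As drawn, the step is a loss of isobutene from a tert-butyl carbamate.

Let us read the atoms slowly. C6 carries two methyl groups besides C7, and it carries O9. O9 joins C6 to the carbonyl carbon C2, and O1 is the carbonyl oxygen on that same carbon. C2 also bears a nitrogen. That nitrogen carries a benzyl group and an alkene carbon, which holds a naphthyl group and, across its double bond, a five-membered ring with two carbonyl groups.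

H7 sits on C7 in the reactant and on O1 in the product. In the product, C2-O1 turns into a single bond, O9-C2 rises to a double bond, and C6-C7 becomes double.

One convention for what comes next: bond orders are Wiberg values, by GFN2-xTB. Now our questions. At the saddle point, does H7 sit nearer C7 or nearer O1? How far has C6-O9 opened? What has become of the bonds around C2?

For comparison we note C6-O9 of length 1.47 Å in the path's first minimum, C7-H7 measuring 1.09 Å at the path's reactant end and O1-H7 measuring 0.98 Å at the product end of the path. Against those we set lengths of 1.46 Å for O1-H7 and 2.31 Å for C6-O9 and 1.23 Å for C7-H7 at the saddle point. For the hydrogen we read C7-H7 with a bond order of 0.57 and O1-H7 with a bond order of 0.24. Among the heavy atoms we find C6-O9 with a bond order of 0.14, next to C6-C7 with a bond order of 1.37. Around C2 there are C2-O1 with a bond order of 1.40 and O9-C2 with a bond order of 1.51.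

How high does this saddle point stand, and where does the step stop? Gas-phase free energy (Grimme's treatment of low modes, 1 atm and 298 K) is meant, measured from the minimum on the reactant side. The energies and geometries rest on a neural network potential, OrbMol v2. The potential approximates ωB97M-V with def2-TZVPD. A small network taught on similar steps at the potential's target DFT level corrected each electronic energy. For the climb, the calculation yields a 32.1 kcal/mol barrier. The step as a whole comes with an energy change of 7.7 kcal/mol between the two end minima, with the products together as one complex. A single initial conformer underlies the barrier. Thermal terms were taken from the uncorrected potential.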